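In `COC(=O)[C:7]1=[C:5](C(F)F)[C@@H:3]2O[C@H:2]1[CH:4]=[CH:6]2>>COC(=O)[c:7]1[c:5](C(F)F)[cH:3]o[cH:2]1.[CH:6]#[CH:4]` a methyl ester group sits on C7, next to the reacting atom C2, and a difluoromethyl group sits on C5, next to the reacting atom C3. The step drawn here, read from left to right, is a retro-Diels-Alder loss of an alkyne from a 7-oxanorbornadiene to a furan.

What is the molecule on the left? It is a bicycle built from six ring carbons and one oxygen. The six-membered carbon ring runs through C2, C7, C5, C3, C6 and C4, and the oxygen bridges C2 and C3. Each of these two bridgehead carbons also carries one hydrogen. The carbon ring holds two double bonds, C5-C7 and C4-C6.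

What stands on the right? There are two molecules: the furan `COC(=O)[c:7]1[cH:2]o[cH:3][c:5]1C(F)F`, a five-membered ring of C2, C7, C5, C3 and the oxygen, and acetylene `[CH:6]#[CH:4]`, made from C4 and C6.

Which bonds are gone, and which are new? Two bonds break, C3-C6 and C2-C4. No pair of atoms that is unbonded on the left is bonded on the right.

What becomes of the bonds between atoms that stay joined? C4-C6 becomes the triple bond of acetylene. In the furan ring, C3-C5 and C7-C2 rise to double bonds, and C5-C7 drops to a single bond.

Both levels are run on one set of geometries, from B3LYP-D3(BJ)/def2-SVP; all energies are electronic energies in the gas phase; by reaction energy is meant the difference between the separate, relaxed molecules of the two sides. From B3LYP/def2-SVP to B3LYP-D3(BJ)/def2-SVP this step's reaction energy goes from 10.2 kcal/mol to 15.9 kcal/mol: the reaction energy shifts by +5.7 kcal/mol. In this class, with 242 steps counted, shifts run from +5.5 kcal/mol to +10.2 kcal/mol in eight cases of ten, with a median of +7.0 kcal/mol; this step, one of those counted, lies inside that span. For a further step of this class, the estimate of the reaction energy at B3LYP-D3(BJ)/def2-SVP is the value at B3LYP/def2-SVP plus 7.0 kcal/mol, usually to within 3.2 kcal/mol, that span's farthest reach from its median; the margin is on the shift between the two levels alone, not on how accurate either level is. On this step: 10.2 kcal/mol plus 7.0 kcal/mol gives 17.2 kcal/mol, against 15.9 kcal/mol at B3LYP-D3(BJ)/def2-SVP; the two values lie 1.3 kcal/mol apart, inside the margin.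

How often such an estimate holds was counted on some computed cases of the class; for further cases it may hold less often.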